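Which groups sit on the reacting atoms of `O=[N+]([O-])c1ccc([C:2]#[N+:4][CH2-:6])cc1.c1coc([C:7]#[CH:9])c1>>O=[N+]([O-])c1ccc([C:2]2=[N:4][CH2:6][CH:9]=[C:7]2c2ccco2)cc1`?

The step drawn here, read from left to right, is a 1,3-dipolar cycloaddition of a nitrile ylide to an alkyne.

What does the nitrile ylide `[CH2-:6][N+:4]#[C:2]c1ccc([N+](=O)[O-])cc1` carry? C2 bears a benzene ring with a nitro group in the para position. C2 is joined by a triple bond to N4, which has a formal positive charge. N4 is bonded to C6, a methylene end with two hydrogens and a formal negative charge. Of these three atoms, C2 alone bears a group other than hydrogen.

What does the alkyne `[CH:9]#[C:7]c1ccco1` carry? C7 bears a furan ring, attached through the ring carbon next to the ring oxygen. C9 bears one hydrogen. C7 and C9 share a triple bond.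

Which atoms of the two molecules join? C2-C7 forms, linking the carbon with the nitroaryl ring to the carbon with the furan ring. C6-C9 forms, linking the methylene end to the alkyne carbon with the hydrogen. Two bonds form and none breaks. C7-C9 drops to a double bond. The triple bond between C2 and N4 is drawn as a double bond on the right-hand side.

What is new in the product `O=[N+]([O-])c1ccc([C:2]2=[N:4][CH2:6][CH:9]=[C:7]2c2ccco2)cc1`? It holds a new five-membered ring of four carbons and one nitrogen. The nitroaryl ring on C2 and the furan ring on C7 now stand on neighbouring ring atoms, while C9 keeps its hydrogen and C6 its two. The nitro group and the furan ring are drawn unchanged.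

In this class two molecules meet at the saddle point; level, geometries and harmonic frequencies: B3LYP-D3(BJ)/def2-SVP, gas phase; both barriers count from the separated molecules. The energy that vibrations keep at absolute zero, the zero-point energy, differs between starting point and saddle point: that difference is added. 2.1 kcal/mol in electronic energy, 2.6 kcal/mol with zero-point energy: a correction of +0.5 kcal/mol. Four in five of 31 counted reactions of the class show a correction from +0.4 kcal/mol to +1.1 kcal/mol, median +0.7 kcal/mol. Adding 0.7 kcal/mol to the electronic barrier of each of these reactions gave the one with zero-point energy to within 0.4 kcal/mol in at least four cases in five: the margin to keep. Here: 2.8 kcal/mol by the sum, 2.6 kcal/mol by the calculation: 0.2 kcal/mol apart, inside the margin.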